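Which bonds have to be made and broken in `CCC=[C:3]=[O:7].O=[C:5]=[CH:1]F>>CC/C=[C:3]1\[O:7][C:5](=O)[C@@H:1]1F`, and what does the barrier of this step come to?

The step drawn here, read from left to right, is a [2+2] cycloaddition of two ketenes to a 4-alkylidene beta-lactone (the diketene type).

Two bonds have to be made: C1-C3 and C5-O7. No bond breaks. C1-C5 drops to a single bond, and C3-O7 drops to a single bond.

Now the two molecules that carry these bonds. The first, `CCC=[C:3]=[O:7]`, is ethylketene. Its central carbon is C3, double-bonded on one side to O7 and on the other to a carbon that carries one hydrogen and the ethyl group. The second, `O=[C:5]=[CH:1]F`, is fluoroketene. Its central carbon is C5, double-bonded to an oxygen that stays unlabelled and to C1, and C1 carries one fluorine and one hydrogen. Ethylketene reacts across its carbon-oxygen double bond, and fluoroketene reacts across its carbon-carbon double bond. The oxygen on C5 and the ethyl-bearing carbon take part in neither new bond.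

The product, `CC/C=[C:3]1\[O:7][C:5](=O)[C@@H:1]1F`, has a four-membered ring. Going round it, one meets C1, C3, O7 and C5. C3 now bears ring bonds to C1 and O7, and it keeps its outward double bond to the ethyl-bearing carbon, drawn with a defined geometry. O7 is the ring oxygen between C3 and C5. C5 now bears O7, C1 and its carbonyl oxygen. C1 now bears C3, C5, fluorine and hydrogen, and it is drawn as a stereocentre of one configuration.

B3LYP-D3(BJ)/def2-SVP, gas phase, for energies, geometries and harmonic frequencies alike; in this class two molecules meet at the saddle point, and both barriers count from the separated molecules.

Vibrations keep half a quantum each even at absolute zero: the zero-point energy; its change on the way to the saddle point goes into the barrier.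

The barrier goes from 12.6 kcal/mol in electronic energy to 13.7 kcal/mol with zero-point energy: by +1.1 kcal/mol.

Four in five of 272 counted reactions of the class show a correction from +0.8 kcal/mol to +1.9 kcal/mol, median +1.3 kcal/mol.

A margin of 0.6 kcal/mol around the electronic barrier plus 1.3 kcal/mol took in at least four in five of these reactions: keep it for a further reaction.

12.6 kcal/mol plus 1.3 kcal/mol makes 13.9 kcal/mol; computed: 13.7 kcal/mol; the gap, 0.2 kcal/mol, lies inside the margin.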